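Let us take this one together, and here is the step on the board: `C=[C:9]1[O:1][C:3](=O)[C@@:6]1(C)C(F)(F)F>>C=[C:9]=[O:1].C[C:6](C(F)(F)F)=[C:3]=O`. The forecaster thought of this ring as a ketene dimer. The step drawn here, read from left to right, is a [2+2] cycloreversion of a 4-alkylidene beta-lactone to two ketenes.

What can you read off the drawing? The ring has four atoms. C9 carries the exocyclic methylene group, C3 carries the carbonyl oxygen, and C6 carries the methyl and trifluoromethyl groups. O1 links C9 to C3. Two bonds break, C6-C9 and C3-O1, and you can see which atoms leave in which ketene: C9 and O1 go with the methylene group, while C3 and C6 go with the methyl and trifluoromethyl groups.

Now put yourself in the forecaster's place, with nothing but those structures. How high should the barrier be? The forecaster reasoned that two ketenes would lie high above the lactone in energy. It expected the barrier to be lowered somewhat by the groups on C6, and it thought the trifluoromethyl group should stabilize negative charge on that carbon in the forming ketene.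

And the two breaking bonds? The forecaster argued that they would break out of step. It reasoned that stretching C6-C9 would come first and would leave a carbanion-like C6 and a cation-like C9. It thought the carbonyl and the trifluoromethyl group would stabilize C6, and it thought O1 would stabilize C9. C6-C9 should therefore be considerably more stretched at the transition state than C3-O1, and C3-O1 should break later as the acyl group swings out.

What should the saddle point look like overall? The forecaster reasoned that an endothermic step would have a transition state resembling the products. It expected both bonds to stand well beyond bonding distance.

Now you can open the calculation. One convention comes before any energy: energies are given in electronic energy at ωB97M-V/def2-TZVP//B3LYP-D3(BJ)/def2-SVP in the gas phase, unless something else is named, and a barrier is counted from the reactant at its lowest located minimum. Start with the energy of the whole step. The calculation gives a reaction energy in electronic energy between the separate, relaxed molecules of the two sides at ωB97M-V/def2-TZVP//B3LYP-D3(BJ)/def2-SVP in the gas phase that comes to 27.7 kcal/mol.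

How high is the pass between the two sides? The saddle point has a single imaginary frequency of 483i cm-1. The climb to it is a 54.6 kcal/mol barrier in electronic energy above the reactant at its lowest located minimum at ωB97M-V/def2-TZVP//B3LYP-D3(BJ)/def2-SVP in the gas phase. The blind forecast of 38.0 kcal/mol for the barrier in electronic energy above the reactant at its lowest located minimum at ωB97M-V/def2-TZVP//B3LYP-D3(BJ)/def2-SVP in the gas phase was 16.6 kcal/mol too low.

Next, follow the ring bonds one at a time. The path starts with C6-C9 measuring 1.52 Å at the reactant end of the path and reaches C6-C9 measuring 1.78 Å at the transition state. The forecast of 2.30 Å for C6-C9 was 0.52 Å too long.

What about the carbon-oxygen bond? Here the path starts with C3-O1 measuring 1.39 Å at the reactant end of the path and reaches C3-O1 measuring 2.31 Å at the transition state. For this bond, The forecast of 1.90 Å for C3-O1 was 0.41 Å too short.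

Lengths give you only part of the story, so turn to how far each bond has come. The charges are IAO charges and the bond orders are of Wiberg's kind, in the IAO basis, at B3LYP-D3(BJ)/def2-SVP. The bond order of C6-C9 at the transition state, 0.58, is larger than that of C3-O1, 0.15. Look also at the other two ring bonds, where the saddle point shows C6-C3 with a bond order of 1.20 at the transition state and O1-C9 with a bond order of 1.48.

What do those orders mean as progress? C6-C9 has made 40% of its change in bond order, and C3-O1 has made 85% of its change in bond order. And what moves in the imaginary mode? C6-C9 makes up 53% of the stretching of the two breaking bonds in the imaginary mode, and C3-O1 makes up 47% of the stretching of the two breaking bonds in the imaginary mode. How does the whole path run? Along the path C3-O1 changes before C6-C9, and the path has a single stage. The forecast that C6-C9 would break first does not hold. Put the two bonds on one scale: the two breaking bonds have made 63% of their change in bond order on average at the transition state.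

And where does the saddle point stand on the path? The blind forecast that the transition state would be late holds: the saddle point is late.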